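What does "the barrier" of the step `C/[CH:1]=[N+:7]1\CCC(=O)[N-:5]1.C1C[C:6](=[O:4])C1>>C[C@@H:1]1[N:7]2CCC(=O)[N:5]2[O:4][C:6]12CCC2` mean, given that one saddle point can be quoted as several correct numbers?

Two bonds have to be made: C1-C6 and N5-O4. Nothing is broken outright in the drawing: C1-N7 drops to a single bond, and C6-O4 drops to a single bond. C1 carries the methyl group and is doubly bonded to N7, the ring nitrogen with the formal positive charge. N5, its neighbour in the same ring, bears the formal negative charge and is also bonded to the ring carbonyl carbon. C6 is the carbonyl carbon of the other partner, and O4 is its oxygen. The new ring runs through C1, C6, O4, N5 and N7.

The step drawn here, read from left to right, is a 1,3-dipolar cycloaddition of an azomethine imine to a carbonyl group. This way round is one of two ways in which these two partners could add; calculation alone does not settle which way such partners take in an experiment.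

Three questions are open. How high is the saddle point? Does the number move with the kind of energy? Does it move with the starting point of the count?

Unless the sentence names something else, read every energy as electronic energy at ωB97M-V/def2-TZVP on geometries from B3LYP-D3(BJ)/def2-SVP in the gas phase and every barrier as measured from the separated molecules. The reference number for this step is a 23.8 kcal/mol barrier in electronic energy above the separated molecules at ωB97M-V/def2-TZVP//B3LYP-D3(BJ)/def2-SVP in the gas phase.

Now the kinds of energy, one at a time. Zero-point vibration comes in next, and the step then shows a 26.3 kcal/mol barrier in electronic energy with zero-point energy above the separated molecules at ωB97M-V/def2-TZVP//B3LYP-D3(BJ)/def2-SVP in the gas phase. The thermal correction brings the count to a 25.1 kcal/mol barrier in enthalpy above the separated molecules at ωB97M-V/def2-TZVP//B3LYP-D3(BJ)/def2-SVP in the gas phase.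

The free energy of activation is the difference in Gibbs free energy between the transition state and the chosen starting state, at a stated temperature and standard state.

For this step the climb comes out as a 41.2 kcal/mol barrier in free energy (harmonic, 1 atm) above the separated molecules at ωB97M-V/def2-TZVP//B3LYP-D3(BJ)/def2-SVP in the gas phase. Treating the low modes differently, at the same standard state, gives a 40.6 kcal/mol barrier in free energy (low modes after Grimme, 1 atm) above the separated molecules at ωB97M-V/def2-TZVP//B3LYP-D3(BJ)/def2-SVP in the gas phase. The standard state is the remaining choice, and the harmonic count then stands at a 39.3 kcal/mol barrier in free energy (harmonic, 1 M) above the separated molecules at ωB97M-V/def2-TZVP//B3LYP-D3(BJ)/def2-SVP in the gas phase. Making both changes at once gives a 38.7 kcal/mol barrier in free energy (low modes after Grimme, 1 M) above the separated molecules at ωB97M-V/def2-TZVP//B3LYP-D3(BJ)/def2-SVP in the gas phase.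

The starting point is the other choice. The two partners can first form a complex, and that minimum can serve as the zero. The saddle point then lies at a 33.0 kcal/mol barrier in electronic energy above the complex of the two partners at ωB97M-V/def2-TZVP//B3LYP-D3(BJ)/def2-SVP in the gas phase. The same zero in free energy gives a 37.8 kcal/mol barrier in free energy (harmonic, 1 M) above the complex of the two partners at ωB97M-V/def2-TZVP//B3LYP-D3(BJ)/def2-SVP in the gas phase.

How far apart do the two zeros lie in the geometry-level calculation? Counted from the complex of the two partners the barrier in electronic energy at B3LYP-D3(BJ)/def2-SVP in the gas phase is 12.0 kcal/mol higher than counted from the separated molecules. The depth of the complex is no sharp number here: in a double-zeta basis close partners borrow each other's basis functions, and that lowers both the complex and the transition state by a few kcal/mol against the separated molecules.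

Where does the step lead? The step shows a reaction energy that comes to 20.9 kcal/mol in electronic energy between the minima at the two ends of the path at ωB97M-V/def2-TZVP//B3LYP-D3(BJ)/def2-SVP in the gas phase. The path has a reaction energy that comes to 28.8 kcal/mol in electronic energy between the minima at the two ends of the path at B3LYP-D3(BJ)/def2-SVP in the gas phase.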